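How high is the barrier when a bromofuran adds across an aldehyde, and what changes when the group beside the aldehyde is swapped?

Begin with the groups on the reacting atoms. In the bromofuran `Br[c:1]1[cH:9][cH:2][cH:8]o1`, the bromine sits on C1, and C1 and C8 are the two ring carbons bonded to the ring oxygen. C8 carries a hydrogen. In the aldehyde `[O:4]=[CH:3]Cc1ccco1`, C3 is double-bonded to O4 and carries one hydrogen. Next to C3 stands a methylene group, and that methylene bears the 2-furyl ring.

The whole reaction as drawn is `Br[c:1]1o[cH:8][cH:2][cH:9]1.c1coc(C[CH:3]=[O:4])c1>>Br[C@@:1]12O[C@@H:8]([CH:2]=[CH:9]1)[C@H:3](Cc1ccco1)[O:4]2`. Two bonds form, C8-C3 and C1-O4, and the reacting atoms C1, C9, C2, C8, C3 and O4 make a ring of six atoms at the transition state. C3-O4 drops to a single bond, and C2-C9 rises to a double bond.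

All five members share this change. The bromofuran stays the same, and only the group on the methylene next to C3 varies. The fluoro aldehyde `O=CCF` has a fluorine on that methylene, and the methoxycarbonyloxy aldehyde `COC(=O)OCC=O` has the oxygen of a carbonate group there. These two form one group, with a heteroatom directly on the methylene. The other three have carbon in that place. In the 3-furyl aldehyde `O=CCc1ccoc1`, the ring is joined through a carbon one place further from its ring oxygen than in the 2-furyl case. The difluoromethyl aldehyde `O=CCC(F)F` has a carbon bearing two fluorines.

From these drawings alone, a forecaster could rank the five. The forecaster reasoned that the barrier would depend mainly on how strongly the group draws electron density out of the carbonyl. It reasoned that attractive contact between the group and the bromofuran would add a smaller share. The forecaster expected the fluoro member to have the lowest barrier, since its fluorine would give the strongest and closest pull. It expected the methoxycarbonyloxy member to come second, with a somewhat weaker pull and some added contact. The two furyl members should pull only weakly and make contact through their flat rings, and the forecaster judged that the 2-furyl member would stand below the 3-furyl member. The difluoromethyl member should have the highest barrier, because its fluorines would stand further from C3 and it would offer little contact.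

Now for the numbers. Energies are given in electronic energy at ωB97M-V/def2-TZVP//B3LYP-D3(BJ)/def2-SVP in the gas phase and a barrier is counted from the separated molecules, unless something else is named. Each member's transition state is the exo one; the endo paths are not compared here. The blind forecast that the barriers would rise in the order the fluoro member, the methoxycarbonyloxy member, the 2-furyl member, the 3-furyl member and the difluoromethyl member does not hold: in rising order of the barrier in electronic energy above the separated molecules at ωB97M-V/def2-TZVP//B3LYP-D3(BJ)/def2-SVP in the gas phase: the fluoro member, 20.7 kcal/mol; the methoxycarbonyloxy member, 21.9 kcal/mol, and the difluoromethyl member, 22.5 kcal/mol, and the 2-furyl member, 22.8 kcal/mol, about the same; the 3-furyl member, 24.8 kcal/mol. Across the five members there is a range of 4.1 kcal/mol between the lowest and the highest value of the barrier in electronic energy above the separated molecules at ωB97M-V/def2-TZVP//B3LYP-D3(BJ)/def2-SVP in the gas phase in the series.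

Does the reaction energy change along with the barrier? Read these values beside the barriers. The calculation arrives at a reaction energy for the 2-furyl member of -3.1 kcal/mol in electronic energy between the separate, relaxed molecules of the two sides at ωB97M-V/def2-TZVP//B3LYP-D3(BJ)/def2-SVP in the gas phase. Beside it stands a reaction energy for the fluoro member of -3.5 kcal/mol in electronic energy between the separate, relaxed molecules of the two sides at ωB97M-V/def2-TZVP//B3LYP-D3(BJ)/def2-SVP in the gas phase. Next comes a reaction energy for the methoxycarbonyloxy member of -2.8 kcal/mol in electronic energy between the separate, relaxed molecules of the two sides at ωB97M-V/def2-TZVP//B3LYP-D3(BJ)/def2-SVP in the gas phase. Then there is a reaction energy for the 3-furyl member of -2.0 kcal/mol in electronic energy between the separate, relaxed molecules of the two sides at ωB97M-V/def2-TZVP//B3LYP-D3(BJ)/def2-SVP in the gas phase. The remaining aldehyde brings a reaction energy for the difluoromethyl member of -2.4 kcal/mol in electronic energy between the separate, relaxed molecules of the two sides at ωB97M-V/def2-TZVP//B3LYP-D3(BJ)/def2-SVP in the gas phase.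

What do the saddle points look like? The optimised structures have C8-C3 at 1.83 Å and C1-O4 at 2.05 Å at the transition state of the 2-furyl member, C8-C3 at 1.83 Å and C1-O4 at 2.06 Å at the transition state of the fluoro member, and C8-C3 at 1.84 Å and C1-O4 at 2.05 Å at the transition state of the methoxycarbonyloxy member. The remaining two have C8-C3 at 1.82 Å and C1-O4 at 2.06 Å at the transition state of the 3-furyl member, and C8-C3 at 1.85 Å and C1-O4 at 2.07 Å at the transition state of the difluoromethyl member.

How far has each new bond come? For this we turn to bond orders, and the bond orders are of Wiberg's kind, in the IAO basis, at B3LYP-D3(BJ)/def2-SVP. C8-C3 stands at 66% of its change in bond order at the transition state of the 2-furyl member, while C1-O4 stands at 36% of its change in bond order. C8-C3 stands at 67% of its change in bond order at the transition state of the 3-furyl member, and C1-O4 stands at 36% of its change in bond order. C8-C3 stands at 64% of its change in bond order at the transition state of the fluoro member, and C1-O4 stands at 36% of its change in bond order. At the transition state of the difluoromethyl member, C8-C3 is further along than C1-O4, and C8-C3 is further along than C1-O4 at the transition state of the methoxycarbonyloxy member.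

And how evenly do the two bonds change? The computed values are a synchronicity of 0.71 at the transition state of the 2-furyl member, a synchronicity of 0.72 at the transition state of the fluoro member, and a synchronicity of 0.72 at the transition state of the methoxycarbonyloxy member. The furyl isomer and the fluorinated chain that remain have a synchronicity of 0.70 at the transition state of the 3-furyl member, and a synchronicity of 0.71 at the transition state of the difluoromethyl member. On the position along the path, the transition state is central in all five members.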